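`C[C:9]#[N+:4][S-:1].CC[C:8]#[C:3]C(=O)OC`

Look first at what sits on the atoms that are going to react. On one side, a methyl group hangs on C9, and C9 is triple-bonded to N4. N4 carries a positive formal charge and is bonded to S1, which carries a negative one. On the other side, the alkyne carbons are C8 and C3: an ethyl group stands on C8 and a methyl ester group on C3. Here is the step as drawn: `C[C:9]#[N+:4][S-:1].CC[C:8]#[C:3]C(=O)OC>>CC[c:8]1[c:9](C)[n:4][s:1][c:3]1C(=O)OC`. Which bonds must form? Read the product and you see it: C9-C8 forms, and S1-C3 forms. The product has a ring of five atoms, with the ethyl group, the methyl group and the ester group all on ring carbons. The step drawn here, read from left to right, is a 1,3-dipolar cycloaddition of a nitrile sulfide to an alkyne.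

Now you want a height for this step. How high is the barrier, and how far does that number differ from one level to another? What does a swap of basis set do to it, and what does a swap of method do? The saddle point and the minima on both sides were optimised at B3LYP-D3(BJ)/def2-SVP, and every other level here is a single point on those geometries. Keep one convention in mind: the level is B3LYP-D3(BJ)/def2-SVP in the gas phase and the energies are given in electronic energy, unless something else is named; a barrier is counted from the separated molecules.

Begin by swapping the basis set alone: going from B3LYP-D3(BJ)/def2-SVP to B3LYP-D3(BJ)/6-31G(d)//B3LYP-D3(BJ)/def2-SVP, in electronic energy in the gas phase, moves the barrier, counted from the separated molecules, by 0.6 kcal/mol, which counts as about the same. Now keep that basis set and swap the method: going from B3LYP-D3(BJ)/def2-SVP to M06-2X/6-31G(d)//B3LYP-D3(BJ)/def2-SVP, in electronic energy in the gas phase, raises the barrier, counted from the separated molecules, by 5.0 kcal/mol. Stay with that method and swap the basis set again: going from B3LYP-D3(BJ)/def2-SVP to M06-2X/def2-TZVP//B3LYP-D3(BJ)/def2-SVP, in electronic energy in the gas phase, raises the barrier, counted from the separated molecules, by 6.2 kcal/mol. Two levels remain. One keeps the basis set of the geometry's own level under another method: going from B3LYP-D3(BJ)/def2-SVP to PBE0-D3(BJ)/def2-SVP//B3LYP-D3(BJ)/def2-SVP, in electronic energy in the gas phase, moves the barrier, counted from the separated molecules, by 0.0 kcal/mol, which counts as about the same. The last swaps both: going from B3LYP-D3(BJ)/def2-SVP to ωB97M-V/def2-TZVP//B3LYP-D3(BJ)/def2-SVP, in electronic energy in the gas phase, raises the barrier, counted from the separated molecules, by 4.8 kcal/mol.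

And the heights themselves? On the geometries optimised at B3LYP-D3(BJ)/def2-SVP, the saddle point's and those of the minima on both sides, the barrier in electronic energy above the separated molecules in the gas phase comes to 7.2 kcal/mol at B3LYP-D3(BJ)/def2-SVP, 7.8 kcal/mol at B3LYP-D3(BJ)/6-31G(d), 12.2 kcal/mol at M06-2X/6-31G(d), 13.4 kcal/mol at M06-2X/def2-TZVP, 7.1 kcal/mol at PBE0-D3(BJ)/def2-SVP and 12.0 kcal/mol at ωB97M-V/def2-TZVP.

What about the two ends of the step? Take the levels in the same order. The calculation gives a -83.4 kcal/mol reaction energy in electronic energy between the separate, relaxed molecules of the two sides at B3LYP-D3(BJ)/def2-SVP in the gas phase and a -83.8 kcal/mol reaction energy in electronic energy between the separate, relaxed molecules of the two sides at B3LYP-D3(BJ)/6-31G(d)//B3LYP-D3(BJ)/def2-SVP in the gas phase. Next come a -85.0 kcal/mol reaction energy in electronic energy between the separate, relaxed molecules of the two sides at M06-2X/6-31G(d)//B3LYP-D3(BJ)/def2-SVP in the gas phase and a -81.4 kcal/mol reaction energy in electronic energy between the separate, relaxed molecules of the two sides at M06-2X/def2-TZVP//B3LYP-D3(BJ)/def2-SVP in the gas phase. The remaining pair is a -93.1 kcal/mol reaction energy in electronic energy between the separate, relaxed molecules of the two sides at PBE0-D3(BJ)/def2-SVP//B3LYP-D3(BJ)/def2-SVP in the gas phase and a -87.8 kcal/mol reaction energy in electronic energy between the separate, relaxed molecules of the two sides at ωB97M-V/def2-TZVP//B3LYP-D3(BJ)/def2-SVP in the gas phase.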